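Which numbers can be quoted as the barrier of the step `COC(=O)C[Se:4]C.[CH2:9]1[O:2][O:3]1>>COC(=O)C[Se@@:4](C)=[O:2].[CH2:9]=[O:3]`, and how do they differ?

Se4-O2 has to form, while O2-O3 and O2-C9 have to break. O3-C9 rises to a double bond. Selenium in `COC(=O)C[Se:4]C` carries a methyl group and a methylene group bearing the ester group. The molecule `[CH2:9]1[O:2][O:3]1` is a three-membered ring. O2 ends up on Se4 in `COC(=O)C[Se@@](C)=O`, and C9 with O3 leaves as `C=O`. As drawn, from left to right, this step is an oxidation of a selenide to the selenoxide by a dioxirane.

How high does the saddle point stand in bare electronic energy? Where does it stand once zero-point energy is counted, and where in enthalpy? How high is it in free energy? What do the treatment of the low modes and the standard state change? And what energy does the step end on?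

As a convention, unless something else is named, an energy here is an electronic energy at ωB97M-V/def2-TZVP on geometries from B3LYP-D3(BJ)/def2-SVP in the gas phase and a barrier is counted from the separated molecules. Every barrier below belongs to this one saddle point. The starting point is the bare electronic energy, where the calculation gives a barrier of 8.3 kcal/mol in electronic energy above the separated molecules at ωB97M-V/def2-TZVP//B3LYP-D3(BJ)/def2-SVP in the gas phase.

Vibrations enter through the zero-point energy, and the same saddle point then has a barrier of 9.2 kcal/mol in electronic energy with zero-point energy above the separated molecules at ωB97M-V/def2-TZVP//B3LYP-D3(BJ)/def2-SVP in the gas phase. Going from electronic energy to electronic energy with zero-point energy at B3LYP-D3(BJ)/def2-SVP in the gas phase moves the barrier, counted from the separated molecules, by 0.9 kcal/mol: the two values count as about the same. Enthalpy is the next kind of energy, and here the step has a barrier of 8.7 kcal/mol in enthalpy above the separated molecules at ωB97M-V/def2-TZVP//B3LYP-D3(BJ)/def2-SVP in the gas phase. Going from electronic energy to enthalpy at B3LYP-D3(BJ)/def2-SVP in the gas phase moves the barrier, counted from the separated molecules, by 0.4 kcal/mol: the two values count as about the same.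

Free energy comes next, and with harmonic vibrations the step shows a barrier of 21.6 kcal/mol in free energy (harmonic, 1 atm) above the separated molecules at ωB97M-V/def2-TZVP//B3LYP-D3(BJ)/def2-SVP in the gas phase. Going from electronic energy to free energy (harmonic, 1 atm) at B3LYP-D3(BJ)/def2-SVP in the gas phase raises the barrier, counted from the separated molecules, by 13.3 kcal/mol.

The treatment of low modes after Grimme gives each vibration an entropy between that of a harmonic oscillator and that of a free rotor, closer to the rotor the softer the vibration, while zero-point energy and enthalpy stay harmonic. With that treatment of the low modes, the free energy gives a barrier of 21.5 kcal/mol in free energy (low modes after Grimme, 1 atm) above the separated molecules at ωB97M-V/def2-TZVP//B3LYP-D3(BJ)/def2-SVP in the gas phase. Going from electronic energy to free energy (low modes after Grimme, 1 atm) at B3LYP-D3(BJ)/def2-SVP in the gas phase raises the barrier, counted from the separated molecules, by 13.2 kcal/mol.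

The standard state remains to be changed. With harmonic vibrations and the other standard state, the step shows a barrier of 19.7 kcal/mol in free energy (harmonic, 1 M) above the separated molecules at ωB97M-V/def2-TZVP//B3LYP-D3(BJ)/def2-SVP in the gas phase. Going from electronic energy to free energy (harmonic, 1 M) at B3LYP-D3(BJ)/def2-SVP in the gas phase raises the barrier, counted from the separated molecules, by 11.4 kcal/mol. With low modes after Grimme and that same standard state, the step has a barrier of 19.6 kcal/mol in free energy (low modes after Grimme, 1 M) above the separated molecules at ωB97M-V/def2-TZVP//B3LYP-D3(BJ)/def2-SVP in the gas phase. Going from electronic energy to free energy (low modes after Grimme, 1 M) at B3LYP-D3(BJ)/def2-SVP in the gas phase raises the barrier, counted from the separated molecules, by 11.3 kcal/mol.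

The path ends with a reaction energy that comes to -35.2 kcal/mol in electronic energy between the minima at the two ends of the path at B3LYP-D3(BJ)/def2-SVP in the gas phase. The step closes with a reaction energy that comes to -36.1 kcal/mol in electronic energy between the minima at the two ends of the path at ωB97M-V/def2-TZVP//B3LYP-D3(BJ)/def2-SVP in the gas phase.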